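The forecaster could see the structures of this step, the bonds that change, the level and the medium, and it could see no number of the calculation. The step is drawn as `CC(=O)[C@H:3]1[CH:4]=[CH:8][CH2:6][S@:1](=O)[O:7]1>>CC(=O)/[CH:3]=[CH:4]\[CH:8]=[CH2:6].O=[S:1]=[O:7]`. As drawn, from left to right, this step is a retro-hetero-Diels-Alder loss of sulfur dioxide from a sultine to a diene.

What can be read off the drawing? The reactant holds a six-membered ring of C3, C4, C8, C6, S1 and O7. C3 carries the acetyl group, S1 carries a second oxygen atom besides O7, and C4 and C8 share the ring double bond. Two bonds break, C6-S1 and C3-O7. C4-C3 rises to a double bond, and C6-C8 rises to a double bond. C8-C4 drops to a single bond, and O7-S1 rises to a double bond in the sulfur dioxide that departs. The open chain left behind is a diene with the acetyl group at one end.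

How long should the two breaking bonds be at the transition state? The forecaster reasoned that C3-O7 would be the weaker bond to lose because the acetyl carbonyl on C3 would stabilise that carbon as the bond lengthened. The forecaster judged that the longer and softer C6-S1 would need a smaller relative stretch. It expected a greater relative stretch in C3-O7 than in C6-S1.

Where should the transition state lie along the path? The forecaster concluded that it would be late because a fragmentation would have its bonds mostly gone and its entropy released at that point.

How high should the barrier be? The forecaster assumed that extrusions of sulfur dioxide from such rings would need only gentle warming, and that a barrier of matching height should follow.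

Now the optimised structures, and the carbon-sulfur bond to begin with. They present C6-S1 at 1.85 Å at the reactant end of the path and C6-S1 at 2.21 Å at the transition state. The forecast of 2.45 Å for C6-S1 came out 0.24 Å too long.

The carbon-oxygen bond comes up in the same way. The calculation has C3-O7 at 1.43 Å at the reactant end of the path and C3-O7 at 2.00 Å at the transition state. The forecast of 2.15 Å for C3-O7 came out 0.15 Å too long, which counts as a hit.

The next question concerns the electrons in these bonds. Charges are IAO charges and bond orders are Wiberg bond orders in the IAO basis, at B3LYP-D3(BJ)/def2-SVP. The two breaking bonds appear as C6-S1 with a bond order of 0.45 at the transition state and C3-O7 with a bond order of 0.37. The carbon chain shows C6-C8 with a bond order of 1.33, C4-C3 with a bond order of 1.38 and C8-C4 with a bond order of 1.49. The departing fragment has O7-S1 with a bond order of 1.07. Measured along the whole path, C6-S1 stands at 48% of its change in bond order, and C3-O7 stands at 61% of its change in bond order. On average the two breaking bonds stand at 55% of their change in bond order, and the calculation assigns a synchronicity of 0.88 at the transition state. The blind forecast that the transition state would be late does not hold: this is a central transition state.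

How high is the climb? Unless something else is named, an energy here is a free energy (low modes after Grimme, 1 M) at ωB97M-V/def2-TZVP on geometries from B3LYP-D3(BJ)/def2-SVP in the gas phase, and a barrier is counted from the minimum at the reactant end of the path. The path has a single stage. For the step as a whole the calculation gives a reaction energy of 2.9 kcal/mol in free energy (low modes after Grimme, 1 M) between the minima at the two ends of the path at ωB97M-V/def2-TZVP//B3LYP-D3(BJ)/def2-SVP in the gas phase. For the climb itself, the barrier in free energy (low modes after Grimme, 1 M) above the minimum at the reactant end of the path in the gas phase, always with the saddle point and the minima on both sides as optimised at B3LYP-D3(BJ)/def2-SVP, comes to 20.6 kcal/mol at B3LYP-D3(BJ)/def2-SVP, 16.0 kcal/mol at B3LYP-D3(BJ)/def2-TZVP, 22.4 kcal/mol at PBE0-D3(BJ)/def2-TZVP, 29.4 kcal/mol at ωB97X-D/def2-SVP and 26.7 kcal/mol at ωB97M-V/def2-TZVP. The blind forecast of 24.0 kcal/mol for the barrier in free energy (low modes after Grimme, 1 M) above the minimum at the reactant end of the path at ωB97M-V/def2-TZVP//B3LYP-D3(BJ)/def2-SVP in the gas phase came out 2.7 kcal/mol too low.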